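`CN(C)C(=O)[C@@:2]1(C(F)(F)F)[CH2:7][C:9](=O)[O:5]1`

How much does the barrier of this step depend on the level of theory I choose?

Let's begin with the reactant as drawn. C2 carries two groups, a trifluoromethyl group and a dimethylamide group, and it is also bonded to the ring oxygen O5 and to the methylene carbon C7. C9 is the carbonyl carbon, joined to C7 and O5. These four atoms, C2, C7, C9 and O5, make up a four-membered ring. Here is the whole reaction: `CN(C)C(=O)[C@@:2]1(C(F)(F)F)[CH2:7][C:9](=O)[O:5]1>>CN(C)C(=O)[C:2](C(F)(F)F)=[CH2:7].O=[C:9]=[O:5]`

Reading from left to right, two bonds break, C7-C9 and C2-O5. C7-C2 rises to a double bond, and O5-C9 rises to a double bond.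

The step drawn here, read from left to right, is a loss of carbon dioxide from a beta-lactone ([2+2] cycloreversion to an alkene).

The saddle point and the minima on both sides were optimised at B3LYP-D3(BJ)/def2-SVP in the gas phase. Every other level you will meet here is a single point on those structures. That leaves two questions for you. How high is the barrier at each level, and how large is the shift from the geometry's own level to each of the others?

Before any number, we need a convention: unless something else is named, an energy here is an electronic energy at B3LYP-D3(BJ)/def2-SVP in the gas phase, and a barrier is counted from the reactant at its lowest located minimum.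

We'll take the shifts one at a time. Set against B3LYP-D3(BJ)/def2-SVP, B3LYP/6-31G(d)//B3LYP-D3(BJ)/def2-SVP moves the barrier, counted from the reactant at its lowest located minimum, by 0.1 kcal/mol, which counts as about the same, both in electronic energy in the gas phase.

Next comes a change of functional on the basis set of the geometry. Set against B3LYP-D3(BJ)/def2-SVP, PBE0-D3(BJ)/def2-SVP//B3LYP-D3(BJ)/def2-SVP raises the barrier, counted from the reactant at its lowest located minimum, by 5.5 kcal/mol, both in electronic energy in the gas phase.

Then we keep that functional and take the remaining basis set. Set against B3LYP-D3(BJ)/def2-SVP, PBE0-D3(BJ)/def2-TZVP//B3LYP-D3(BJ)/def2-SVP raises the barrier, counted from the reactant at its lowest located minimum, by 3.3 kcal/mol, both in electronic energy in the gas phase.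

And the barriers themselves, in the same order? Keeping the structures of the saddle point and of the minima on both sides as B3LYP-D3(BJ)/def2-SVP gave them, the barrier in electronic energy above the reactant at its lowest located minimum in the gas phase is 43.1 kcal/mol at B3LYP-D3(BJ)/def2-SVP, 43.0 kcal/mol at B3LYP/6-31G(d), 48.6 kcal/mol at PBE0-D3(BJ)/def2-SVP and 46.3 kcal/mol at PBE0-D3(BJ)/def2-TZVP.

Now look at the two ends of the step, the four-membered ring on the left and the alkene with carbon dioxide on the right. What energy separates them at each level? We start from the geometry's own level, with a reaction energy in electronic energy between the separate, relaxed molecules of the two sides at B3LYP-D3(BJ)/def2-SVP in the gas phase that comes to -8.3 kcal/mol.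

Next in the same order stands a reaction energy in electronic energy between the separate, relaxed molecules of the two sides at B3LYP/6-31G(d)//B3LYP-D3(BJ)/def2-SVP in the gas phase that comes to -11.0 kcal/mol.

The third entry is a reaction energy in electronic energy between the separate, relaxed molecules of the two sides at PBE0-D3(BJ)/def2-SVP//B3LYP-D3(BJ)/def2-SVP in the gas phase that comes to -1.6 kcal/mol.

The series closes with a reaction energy in electronic energy between the separate, relaxed molecules of the two sides at PBE0-D3(BJ)/def2-TZVP//B3LYP-D3(BJ)/def2-SVP in the gas phase that comes to -7.5 kcal/mol.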